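Let's begin with what the drawing alone tells you: `C/[N+:7]([CH2-:3])=[CH:8]/C.CS[C:2]#[CH:1]>>CS[C:2]1=[CH:1][C@H:8](C)[N:7](C)[CH2:3]1`. Take the left-hand partner. N7 is the centre of a chain of three atoms, carries a methyl group and bears the formal positive charge. On one side of it you find C3, a methylene end with the formal negative charge. On the other side you find C8, joined to N7 by a double bond, and C8 carries one hydrogen and a methyl group. Now the right-hand partner. It is a terminal alkyne: C1 carries a hydrogen, C2 carries a sulfur, and that sulfur carries a methyl group. You can see that the two ends of the triple bond differ, just as the two ends of the left-hand chain differ.

Next, read the labels in the product. Two bonds form, C8-C1 and C3-C2, so the carbon with the methyl group is joined to the alkyne carbon with the hydrogen, and the methylene carbon is joined to the carbon with the methylthio group. The product as drawn holds a five-membered ring with nitrogen in it. C8-N7 drops to a single bond. C1-C2 is drawn as a double bond in the product, with the methylthio group still on C2, and N7 keeps its methyl group.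

The step drawn here, read from left to right, is a 1,3-dipolar cycloaddition of an azomethine ylide to an alkyne.

Let's walk along the path now, and you need the terms for that: by bond order is meant the Wiberg bond order in the IAO basis, by charge the IAO charge. Unless something else is named, an energy here is an electronic energy at B3LYP-D3(BJ)/def2-SVP in the gas phase and a barrier is counted from the complex of the two partners. Keep your eyes on the pairs C8 and C1, C3 and C2: 2% of the way along the stretch of the path in which the bonds change, the electronic energy at B3LYP-D3(BJ)/def2-SVP in the gas phase lies 1.2 kcal/mol above the complex of the two partners; C8-C1 measures 2.71 Å (bond order 0.10), C3-C2 measures 2.82 Å (0.08).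

Where does the transition state lie? The transition state is reached at 21% of the stretch of the path in which the bonds change. How high does it stand? The calculation gives a barrier that comes to 2.3 kcal/mol in electronic energy above the complex of the two partners at B3LYP-D3(BJ)/def2-SVP in the gas phase, and beside it stands a barrier that comes to 3.2 kcal/mol in electronic energy above the complex of the two partners at ωB97M-V/def2-TZVP//B3LYP-D3(BJ)/def2-SVP in the gas phase. How far have the two forming bonds come at that point? At the transition state the two forming bonds stand, on average, at 16% of their change in bond order; under 40% counts as early and over 60% as late, so it is early; the per cent of the stretch measures something else, the place on the way. The path runs in one stage.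

Now look at C8-C1 and C3-C2 again: 98% of the way along the stretch of the path in which the bonds change, the electronic energy at B3LYP-D3(BJ)/def2-SVP in the gas phase lies 61.0 kcal/mol below the complex of the two partners; C8-C1 measures 1.58 Å (bond order 0.96), C3-C2 measures 1.61 Å (0.94). The path goes on beyond the point at 98% of that stretch: the energy there is still 18.1 kcal/mol above the minimum at the product end of the path. Overall you have a -79.1 kcal/mol reaction energy in electronic energy between the minima at the two ends of the path at B3LYP-D3(BJ)/def2-SVP in the gas phase.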